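`C1C[CH2:7][C:9]1=[N:5][OH:8]>>[H][H].C1C[CH:7]=[C:9]1[N:5]=[O:8]` Of the hydroxyl hydrogen on the oxime oxygen and the ring hydrogen beside the oxime carbon, whose charge changes most toward negative on the way to the transition state? The reactant `C1C[CH2:7][C:9]1=[N:5][OH:8]` is the oxime of a four-membered carbon ring; the products are dihydrogen, `[H][H]`, and a cyclobutene with a nitroso group on one alkene carbon, `C1C[CH:7]=[C:9]1[N:5]=[O:8]`. H8-H7 forms, while C7-H7 and O8-H8 break. In the calculation, at the product end of the path the product molecules lie side by side in one complex.

Reactant end of the path, transition state, product end: in that order, the named atoms' IAO charges, at B3LYP-D3(BJ)/def2-SVP, in e: H7 0.14, -0.04, -0.02; C7 -0.30, -0.09, -0.09; C9 0.10, 0.07, 0.06; N5 -0.07, 0.00, 0.06; O8 -0.38, -0.30, -0.26; H8 0.32, 0.11, 0.01. H8 is the hydrogen of the hydroxyl group, bonded to O8 in the reactant and to H7 in dihydrogen, and the largest shift toward negative charge among the named atoms on the way to the transition state is H8's: 0.21 e. C7 is the ring carbon next to the oxime carbon C9, the carbon from which H7 departs; among the named atoms C7 has become more positive by 0.21 e on the way to the transition state, more than any other. Most of the shift in charge on the named atoms is done by the transition state.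

Once more in the order reactant end of the path, transition state, product end, the bonds that change have these Wiberg orders (IAO basis, at B3LYP-D3(BJ)/def2-SVP): H8-H7 0.00, 0.63, 0.99; C7-H7 0.94, 0.25, 0.00; O8-H8 0.85, 0.28, 0.01; C9-C7 0.99, 1.40, 1.72; N5-C9 1.86, 1.41, 1.11; O8-N5 1.05, 1.47, 1.81. The reacting atoms H7, C7, C9, N5, O8 and H8 form a ring of six atoms at the transition state, and at the transition state the bonds that form or break have gone through about the same share of their change in bond order: 64% to 74%. The Wiberg orders of an atom's own changing bonds, summed at the reactant end of the path, then at the transition state, then at the product end: H8 (H8-H7 and O8-H8): 0.85, 0.91, 1.00, with a value at the transition state that is neither its lowest nor its highest by as much as 0.10; C7 (C7-H7 and C9-C7): 1.93, 1.65, 1.72, with a value at the transition state that is neither its lowest nor its highest by as much as 0.10. For this release of dihydrogen from the oxime the computed path has a barrier in electronic energy above the minimum at the reactant end of the path at ωB97M-V/def2-TZVP//B3LYP-D3(BJ)/def2-SVP in the gas phase that comes to 75.8 kcal/mol.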